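Drawn as `c12c(nc(nc1[CH2:5][N:4](C)CC2)N)NCCCC.c12C([N:8](C(c1cccc2)=O)[O:9])=O>>C1[N:4]([CH:5]c2c(C1)c(nc(n2)N)NCCCC)C.O=C1c2ccccc2C(=O)[N:8]1[OH:9]`, the substrate carries C5 as a ring methylene, bonded to the amine nitrogen N4 and to the pyrimidine ring. N4 also bears a methyl group. In the phthalimide oxyl, the radical oxygen O9 sits on the imide nitrogen N8, and two carbonyl groups flank N8. The C5-H5 bond breaks and H5-O9 forms. In the product, the former H5 sits on O9.

As drawn, the step is a hydrogen atom transfer to the phthalimide N-oxyl radical.

The forecaster reasoned that the carbon radical at C5 would be stabilised twice, by the lone pair of N4 and by delocalisation into the heteroaromatic ring. The forecaster thought that this would make the C5-H5 bond fairly weak. It reasoned that the two carbonyl groups would make the oxyl a reactive, electrophilic radical with a strong new bond to hydrogen. Electron density should flow from the amine and aminopyrimidine portion towards the oxyl at the transition state, and that flow should lower the barrier. The forecaster judged that the amine would bring the barrier below that of a simple benzylic carbon facing this radical. The forecaster expected C5-H5 to be stretched and H5-O9 to be close to it in length, with H5 near the centre between C5 and O9. It reasoned that oxygen-hydrogen bonds were intrinsically shorter than carbon-hydrogen bonds, so that near-equal distances would mean some reactant-like character.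

The optimised saddle point has 1.36 Å for H5-O9 and 1.26 Å for C5-H5 at the saddle. The forecast of 1.24 Å for H5-O9 came out 0.12 Å too short. For the breaking bond, the guess of 1.27 Å for C5-H5 came out 0.01 Å too long. The bond from C5 to the amine nitrogen appears as N4-C5 at 1.45 Å at the reactant end of the path, N4-C5 at 1.40 Å at the saddle point and N4-C5 at 1.36 Å at the end of the path. On the radical side, the calculation returns N8-O9 of length 1.25 Å at the start of the path, N8-O9 at 1.32 Å in the transition structure and N8-O9 at 1.36 Å at the product end.

How high is the step? For its energies, counting starts at the two partners' complex, with gas-phase free energy (Grimme's treatment of low modes, 1 atm and 298 K). Both energies and geometries were obtained with OrbMol v2, a neural network potential. The potential approximates ωB97M-V with def2-TZVPD. A small network taught on like steps at the potential's target DFT level adjusted the electronic energies and left the geometries unchanged. The hydrogen transfer requires an 11.6 kcal/mol barrier. The blind guess of 9.0 kcal/mol for the barrier proved 2.6 kcal/mol too low. The balance of the step is a reaction energy that comes to -9.0 kcal/mol between the minima at either end, the products lying together as one complex. The barrier is counted from one conformer and arrangement of the partners, and a lower one may exist. The drawing leaves out a hydrogen bond from the former H5 to a ring nitrogen (two bonds from C5), present at the end. Thermal terms stem from the potential without the correction.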